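`FC(F)(F)[C:7]1=[CH:9]CCC1.C[C:1](=[O:4])[O:8][OH:2]`

Start with what is drawn, as I would with any substrate on paper. C7 is a carbon of the five-membered ring and carries the trifluoromethyl group, while its double-bond partner C9 carries a hydrogen. Three methylene groups complete the ring. On the peracid, the outer peroxide oxygen O2 carries H2 and is joined to O8. O8 sits on C1, which also holds the carbonyl oxygen O4 and a methyl group. The step as drawn is `FC(F)(F)[C:7]1=[CH:9]CCC1.C[C:1](=[O:4])[O:8][OH:2]>>FC(F)(F)[C@:7]12CCC[C@H:9]1[O:2]2.C[C:1]([OH:4])=[O:8]`.

As drawn, from left to right, this step is an epoxidation of an alkene by a peracid (the Prilezhaev reaction).

Reading the two sides of the drawing, C7-O2 and C9-O2 form, H2-O4 forms, and O2-H2 and O2-O8 break. C7-C9 drops to a single bond, O8-C1 rises to a double bond and C1-O4 drops to a single bond.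

The forecaster reasoned that the trifluoromethyl group on C7 would pull density out of the double bond and raise the barrier. It expected the carbon-oxygen bonds to develop first and H2-O4 to lag behind them. The forecaster reasoned that a weaker alkene nucleophile would shift the transition state toward the product side, and it concluded that the transition state would be late. The forecaster thought carbon-oxygen bonding and the proton shift would show as distinguishable phases of one descent, and it concluded that the path would run in two stages.

Now the path, walked from the reactant end. What follows is electronic energy at B3LYP-D3(BJ)/def2-SVP in the gas phase, with each barrier counted from the complex of the two partners, wherever nothing else is named. The charges are IAO charges and the bond orders are of Wiberg's kind, in the IAO basis.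

For O2 and its partners C7, C9, H2 and O8, once 26% of the stretch of the path in which the bonds change lies behind, the electronic energy at B3LYP-D3(BJ)/def2-SVP in the gas phase has come to 19.4 kcal/mol above the complex of the two partners; C7-O2 measures 2.13 Å (bond order 0.19), C9-O2 measures 2.26 Å (0.16), H2-O4 measures 1.61 Å (0.15), O2-H2 measures 1.01 Å (0.71), O2-O8 measures 1.70 Å (0.69).

Where does the transition state lie? 42% of the stretch of the path in which the bonds change lies before the transition state. The climb to it comes out as a 30.4 kcal/mol barrier at ωB97M-V/def2-TZVP//B3LYP-D3(BJ)/def2-SVP in the gas phase, in electronic energy, above the complex of the two partners. On the path's own profile the climb is a 21.8 kcal/mol barrier at B3LYP-D3(BJ)/def2-SVP in the gas phase, in electronic energy, above the complex of the two partners. The blind forecast of 18.0 kcal/mol for the barrier in electronic energy above the complex of the two partners at B3LYP-D3(BJ)/def2-SVP in the gas phase was 3.8 kcal/mol too low.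

As to its position on the way, the blind forecast that the transition state would be late does not hold: early or late is judged here by the bond orders: on average the several forming and breaking bonds have come 30% of their way at the transition state (early under 40%, late over 60%), which makes it early; the place on the way, in per cent of the stretch, is a second measure.

Do the bonds change together or one after the other? The blind forecast that C7-O2 would change before H2-O4 along the path holds: along the path H2-O4 lags behind C7-O2. Along the path O2-O8 changes before H2-O4, and along the path H2-O4 and O2-H2 change together.

Set C9-O2 and O2-O8 beside H2-O4 at that saddle point: C9-O2 is further along than H2-O4 at the transition state, and at the transition state, O2-O8 is further along than H2-O4.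

The blind forecast that the path would run in two stages does not hold: the path runs in one stage.

Turn now to C7-O2 and O2-O8 once more, where once 50% of the stretch of the path in which the bonds change lies behind, the electronic energy at B3LYP-D3(BJ)/def2-SVP in the gas phase has come to 21.2 kcal/mol above the complex of the two partners; C7-O2 measures 1.90 Å (bond order 0.43), C9-O2 measures 2.06 Å (0.36), H2-O4 measures 1.52 Å (0.21), O2-H2 measures 1.05 Å (0.65), O2-O8 measures 1.93 Å (0.40). At 50% of that stretch the path is not yet at its end: the energy there lies 74.6 kcal/mol above the minimum at the product end of the path. The step has a -53.4 kcal/mol reaction energy at B3LYP-D3(BJ)/def2-SVP in the gas phase, in electronic energy, between the minima at the two ends of the path.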